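`N#CC[C:7]1=[CH:5][C:6](=O)[C@H:4]1F`

The reactant is built on a four-membered ring with a ketone in it. C4 carries the fluorine and sits next to the carbonyl carbon C6. C5 carries only a hydrogen, and C7 carries the cyanomethyl group. The double bond of the ring runs between C5 and C7, and C4 is joined to both C6 and C7.

The step as drawn is `N#CC[C:7]1=[CH:5][C:6](=O)[C@H:4]1F>>N#CC/[C:7]([CH:5]=[C:6]=O)=[CH:4]/F`.

The step drawn here, read from left to right, is an electrocyclic ring opening of a cyclobutenone to a vinylketene.

C6-C4 breaks. C6-C5 rises to a double bond and so does C7-C4, while C5-C7 drops to a single bond. The fluorine stays on C4, the oxygen stays on C6 and the cyanomethyl group stays on C7.

The forecaster reasoned that the breaking of C6-C4 and the turning of C4 would share a single saddle with no intermediate, so the path should run in one stage. The forecaster expected the two ends of the path to be fairly balanced in energy, and the transition state should then lie near the midpoint. The forecaster argued that a fluorine lone pair would reach the empty orbital developing at C6 and help the transition state, which is probably mistaken: the fluorine turns inward in the step as drawn, and an inward lone pair usually hinders such a ring opening. It thought the cyanomethyl group on C7 too remote from the reacting bond to matter much. On the forecaster's reasoning, the barrier should then stay a little under that of the parent cyclobutenone.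

Now the calculation. What follows is electronic energy at B3LYP-D3(BJ)/def2-SVP in the gas phase wherever nothing else is named, with each barrier counted from the minimum at the reactant end of the path. By bond order is meant the Wiberg bond order in the IAO basis.

The bond to look at is C6-C4. 23% into the stretch of the path in which the bonds change, the electronic energy at B3LYP-D3(BJ)/def2-SVP in the gas phase stands at 24.7 kcal/mol above the minimum at the reactant end of the path; C6-C4 is 1.84 Å long (bond order 0.71).

Where does the transition state lie? The transition state lies at 53% of the stretch of the path in which the bonds change.

How long is C6-C4 at that point? 53% into the stretch of the path in which the bonds change, the electronic energy at B3LYP-D3(BJ)/def2-SVP in the gas phase stands at 34.3 kcal/mol above the minimum at the reactant end of the path; C6-C4 is 2.09 Å long (bond order 0.41).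

At what point of the stretch is C6-C4 half changed? C6-C4 is half changed at 47% of the stretch of the path in which the bonds change.

The climb to the saddle comes out as a 34.3 kcal/mol barrier in electronic energy above the minimum at the reactant end of the path at B3LYP-D3(BJ)/def2-SVP in the gas phase. The same climb appears as a 37.8 kcal/mol barrier in electronic energy above the minimum at the reactant end of the path at ωB97M-V/def2-TZVP//B3LYP-D3(BJ)/def2-SVP in the gas phase.

The blind forecast of 27.0 kcal/mol for the barrier in electronic energy above the minimum at the reactant end of the path at B3LYP-D3(BJ)/def2-SVP in the gas phase came out 7.3 kcal/mol too low.

Regarding the position of the saddle, the blind forecast that the transition state would be central holds: judged by how far the bond changes have come, the transition state is central.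

The course of the bonds: the forecast that the path would run in one stage holds: along the path the bonds change in one stage.

Look once more at C6-C4. 96% into the stretch of the path in which the bonds change, the electronic energy at B3LYP-D3(BJ)/def2-SVP in the gas phase stands at 19.2 kcal/mol above the minimum at the reactant end of the path; C6-C4 is 2.46 Å long (bond order 0.11). The point at 96% of that stretch is not the path's end: its energy stands 26.4 kcal/mol above the minimum at the product end of the path. The calculation gives a reaction energy of -7.2 kcal/mol in electronic energy between the minima at the two ends of the path at B3LYP-D3(BJ)/def2-SVP in the gas phase.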